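Look at what sits on and next to the reacting atoms of `C[C:5](=O)[C@@:7]1(C)[C:3](C)(C)[C@H:1]1C>>C[C:5](=O)[C:3](C)(C)/[C:7](C)=[CH:1]\C`: on C7 a methyl group and an acetyl group, whose carbonyl carbon is C5; on C3 two methyl groups; on C1 a methyl group and a hydrogen. The bonds that change in this step: a carbon-carbon bond forms, two carbon-carbon bonds break and a carbon-carbon single bond becomes a double bond; the members of its class, steps that start from one molecule, drawn from two public data sets and recomputed here, share this pattern. Of a structure only the changing bonds, and which of them have an atom in common, decide on membership; 10 non-hydrogen atoms is the largest member's size.

What kind of molecule is the reactant? It is a cyclopropane, its ring made of C1, C3 and C7, and it carries a ketone on C7. Count the hydrogens on the ring: C1 has one, while C3 and C7 have none. C5 stands outside the ring, bonded to C7, to a methyl group and, by a double bond, to its oxygen. The drawing gives a fixed configuration at C7 and at C1; the two methyl groups on C3 leave that carbon with no configuration to fix.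

Which bonds change between these atoms? C7-C5 breaks and C3-C5 forms, which puts the acetyl group on the neighbouring ring carbon. C3-C1 breaks too, so the ring opens, and C7-C1 rises to a double bond. And at the saddle point? There the reacting atoms C1, C3, C5 and C7 form a ring of four atoms.

What is new in the product? It is an open-chain ketone in which C7 bears a methyl group and C3, C1 bears a methyl group and a hydrogen, and the two share a double bond, while C3 now bears the acetyl group beside its two methyl groups.

B3LYP-D3(BJ)/def2-SVP for energies, geometries and harmonic frequencies alike, an ideal gas at 298.15 K and 1 atm; in this class one molecule passes through the saddle point, and barriers count from the minimum at the reactant end of the path. To reach a free energy of activation the electronic barrier is corrected for zero-point energy, for thermal enthalpy and, through minus the temperature times its change, for entropy. A correction of -1.6 kcal/mol leads from this step's barrier of 76.6 kcal/mol in electronic energy to 75.0 kcal/mol in free energy. 406 of this class's steps give a median correction of -2.1 kcal/mol; their middle four fifths span -3.5 kcal/mol to -1.0 kcal/mol; the step told here lies inside that range. A margin of 1.4 kcal/mol around the electronic barrier less 2.1 kcal/mol took in at least four in five of these steps: keep it for a further step. Applied here the rule yields 74.5 kcal/mol, the calculation 75.0 kcal/mol; that leaves 0.5 kcal/mol, which is inside the margin.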